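How does this sulfine join the alkyne, and how high is the climb along the way?

Let us start at the reactant end and read the two molecules as they are drawn. The reaction is `COC(OC)/[C:1](C)=[S+:6]/[O-:5].FC(F)(F)[C:4]#[C:9]C(F)(F)F>>COC(OC)[C@:1]1(C)[S:6][O:5][C:9](C(F)(F)F)=[C:4]1C(F)(F)F`.

As drawn, from left to right, this step is a 1,3-dipolar cycloaddition of a sulfine (a thiocarbonyl oxide) to an alkyne.

Take the sulfine on the left. C1 carries a methyl group and a dimethoxymethyl group, and it is double-bonded to S6. S6 bears the formal positive charge and is also bonded to O5, which bears the formal negative charge. The three atoms C1, S6 and O5 thus make a chain, and its two outer atoms are the ones that gain new partners. The alkyne is simpler: C4 and C9 share a triple bond, and each of them carries one trifluoromethyl group.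

Now read the right-hand side. A ring of five atoms has appeared, running from C1 through S6, O5, C9 and C4 back to C1, and the formal charges are gone. Two bonds form: C1-C4 and O5-C9. C1-S6 drops to a single bond, and C4-C9, triple on the left, drops to a double bond. C1 keeps its methyl and dimethoxymethyl groups, and C4 and C9 keep their trifluoromethyl groups.

The drawings leave the path itself open, so we turn to the calculation. Two conventions apply from here on. What follows is electronic energy at B3LYP-D3(BJ)/def2-SVP in the gas phase wherever nothing else is named, with each barrier counted from the complex of the two partners. By bond order is meant the Wiberg bond order in the IAO basis, by charge the IAO charge.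

Keep your eye on two pairs of atoms, C1 with C4 and O5 with C9: at 3% of the stretch of the path in which the bonds change the electronic energy at B3LYP-D3(BJ)/def2-SVP in the gas phase is 8.7 kcal/mol above the complex of the two partners, with C1-C4 at 2.78 Å (bond order 0.05), O5-C9 at 2.44 Å (0.09).

Where does the transition state lie? The transition state lies at 40% of the stretch of the path in which the bonds change, and judged by how far the bond changes have come, the transition state is early.

How high does it stand? The climb to it is a barrier in electronic energy above the complex of the two partners at B3LYP-D3(BJ)/def2-SVP in the gas phase that comes to 15.2 kcal/mol. Beside that value stands a barrier in electronic energy above the complex of the two partners at ωB97M-V/def2-TZVP//B3LYP-D3(BJ)/def2-SVP in the gas phase that comes to 21.8 kcal/mol.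

Do C1-C4 and O5-C9 change together or one after the other? O5-C9 and C1-C4 are about equally far along at the transition state.

Return now to the same two pairs of atoms, C1 with C4 and O5 with C9, at the next stop on the path: at 49% of the stretch of the path in which the bonds change the electronic energy at B3LYP-D3(BJ)/def2-SVP in the gas phase is 14.0 kcal/mol above the complex of the two partners, with C1-C4 at 2.29 Å (bond order 0.38), O5-C9 at 1.86 Å (0.51). At 49% of that stretch the path is not yet at its end: the energy there lies 71.3 kcal/mol above the minimum at the product end of the path. The step as a whole has a -57.3 kcal/mol reaction energy in electronic energy between the minima at the two ends of the path at B3LYP-D3(BJ)/def2-SVP in the gas phase. A basis as small as def2-SVP describes oxidised sulfur poorly. This step's reaction energy is better taken from ωB97M-V/def2-TZVP, which on the same geometries gives -49.5 kcal/mol.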